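What has to happen to the bonds in `COC(C[C:6]#[CH:4])OC.C[S:7][OH:3]>>COC(C[C:6](=[CH2:4])[S@:7](C)=[O:3])OC`?

C4-H3 and C6-S7 have to be made, and O3-H3 has to be broken. As drawn, from left to right, this step is a syn addition of a sulfenic acid to an alkyne over five centres, giving the vinyl sulfoxide. The alkyne is `[CH:4]#[C:6]CC(OC)OC`: its triple bond, C4-C6, stands at the end of the chain, with C4 carrying one hydrogen and C6 carrying a methylene group. That methylene group joins C6 to a carbon bearing two methoxy groups, a dimethyl acetal. The sulfenic acid is `C[S:7][OH:3]`, in which S7 carries a methyl group and O3, and O3 carries H3. The product is `[CH2:4]=[C:6](CC(OC)OC)[S@:7](C)=[O:3]`. H3 passes from O3 to C4, which becomes a methylene end with two hydrogens. C6 now bears S7, the methylene group of the chain and C4, and C4-C6, triple in the alkyne, is drawn double here. S7 carries the methyl group, C6 and O3, with O3 drawn doubly bonded to it, and it is a stereocentre, drawn with one configuration.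

A barrier is counted from the separated molecules; a solvent model enters by single points alone, on the geometries optimised in the gas phase; all barriers rest on electronic energies from B3LYP-D3(BJ)/def2-SVP. In the gas phase this step's barrier is 6.9 kcal/mol; in a conductor-like polarizable continuum model of toluene it is 8.6 kcal/mol, a shift of +1.7 kcal/mol with the change of medium. Taking the 338 counted steps of the class together, this change of medium moves the barrier by +1.8 kcal/mol in the median; +1.4 kcal/mol to +2.1 kcal/mol covers eight of ten steps; this step is one of the counted; it lies within that span. Turning to a further step of this class, the barrier in the conductor-like model of toluene is estimated as the one in the gas phase plus 1.8 kcal/mol, in most cases within 0.4 kcal/mol, the span's greatest distance from the median; the margin speaks of the shift alone and leaves open whether the continuum model is right. For the step at hand, 6.9 kcal/mol plus 1.8 kcal/mol gives 8.7 kcal/mol; in the conductor-like model of toluene the calculation finds 8.6 kcal/mol; the gap, 0.1 kcal/mol, lies inside the margin; without the 1.8 kcal/mol of the rule the gap is 1.7 kcal/mol.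

How often such an estimate holds was counted on some computed cases of the class; for further cases it may hold less often.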